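`C[S@:9](=[O:5])[CH2:8][CH2:6]C1CC1`

What is the barrier of this step, and how does its value depend on the kind of energy, the level of theory and the medium?

The sulfur S9 carries a methyl group and the oxygen O5, and it is bonded to the methylene carbon C8. Next to C8 stands C6, which bears a cyclopropyl group and the hydrogen H6. The reaction as drawn is `C[S@:9](=[O:5])[CH2:8][CH2:6]C1CC1>>C[S:9][OH:5].C1CC1[CH:6]=[CH2:8]`. The H6-O5 bond forms, while the H6-C6 and C8-S9 bonds break, C6-C8 rises to a double bond, and O5-S9 drops to a single bond. The step drawn here, read from left to right, is a sulfoxide syn elimination.

The forecaster reasoned that a well-organised cyclic transition state and a strongly basic sulfinyl oxygen would assist the proton transfer. It judged that C8-S9 would have to be largely broken, and it expected only a slight lowering of the barrier from those aids. The forecaster thought the cyclopropyl group would give the forming alkene a little stabilisation. For the balance of the reaction, the forecaster judged that the alkene pi bond and the H6-O5 bond would be decent compensation for the bonds lost. It expected the sulfenic acid to be weakly bound and the reaction to be mildly uphill.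

What follows is electronic energy at ωB97M-V/def2-TZVP on geometries from B3LYP-D3(BJ)/def2-SVP in the gas phase wherever nothing else is named, with each barrier counted from the reactant at its lowest located minimum. The step has a barrier in electronic energy above the reactant at its lowest located minimum at ωB97M-V/def2-TZVP//B3LYP-D3(BJ)/def2-SVP in the gas phase that comes to 37.9 kcal/mol. The blind forecast of 28.0 kcal/mol for the barrier in electronic energy above the reactant at its lowest located minimum at ωB97M-V/def2-TZVP//B3LYP-D3(BJ)/def2-SVP in the gas phase was 9.9 kcal/mol too low.

Now the kind of energy. Zero-point energy is the vibrational energy that a molecule keeps even in its lowest quantum state. Including that term gives a barrier in electronic energy with zero-point energy above the reactant at its lowest located minimum at ωB97M-V/def2-TZVP//B3LYP-D3(BJ)/def2-SVP in the gas phase that comes to 34.0 kcal/mol. Enthalpy comes next, as a barrier in enthalpy above the reactant at its lowest located minimum at ωB97M-V/def2-TZVP//B3LYP-D3(BJ)/def2-SVP in the gas phase that comes to 33.9 kcal/mol. The step then shows a barrier in free energy (harmonic, 1 atm) above the reactant at its lowest located minimum at ωB97M-V/def2-TZVP//B3LYP-D3(BJ)/def2-SVP in the gas phase that comes to 34.7 kcal/mol. A separate treatment of the low modes brings a barrier in free energy (low modes after Grimme, 1 atm) above the reactant at its lowest located minimum at ωB97M-V/def2-TZVP//B3LYP-D3(BJ)/def2-SVP in the gas phase that comes to 34.2 kcal/mol. The change of standard state is the remaining choice, and it brings a barrier in free energy (harmonic, 1 M) above the reactant at its lowest located minimum at ωB97M-V/def2-TZVP//B3LYP-D3(BJ)/def2-SVP in the gas phase that comes to 34.7 kcal/mol and a barrier in free energy (low modes after Grimme, 1 M) above the reactant at its lowest located minimum at ωB97M-V/def2-TZVP//B3LYP-D3(BJ)/def2-SVP in the gas phase that comes to 34.2 kcal/mol.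

The level of theory is the next question. On the geometries optimised at B3LYP-D3(BJ)/def2-SVP, the saddle point's and those of the minima on both sides, the barrier in electronic energy above the reactant at its lowest located minimum in the gas phase comes to 24.8 kcal/mol at B3LYP-D3(BJ)/def2-SVP, 28.9 kcal/mol at B3LYP/6-31G(d), 29.3 kcal/mol at B3LYP-D3(BJ)/6-31G(d) and 37.9 kcal/mol at ωB97M-V/def2-TZVP. For one comparison, set against B3LYP-D3(BJ)/def2-SVP, B3LYP/6-31G(d)//B3LYP-D3(BJ)/def2-SVP raises the barrier, counted from the reactant at its lowest located minimum, by 4.1 kcal/mol, both in electronic energy in the gas phase. For the other, set against B3LYP-D3(BJ)/def2-SVP, B3LYP-D3(BJ)/6-31G(d)//B3LYP-D3(BJ)/def2-SVP raises the barrier, counted from the reactant at its lowest located minimum, by 4.5 kcal/mol, both in electronic energy in the gas phase.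

The medium comes last. Going from the gas phase to a conductor-like polarizable continuum model of acetonitrile at B3LYP-D3(BJ)/def2-SVP, in electronic energy, raises the barrier, counted from the reactant at its lowest located minimum, by 3.0 kcal/mol. A second continuum treatment of that solvent gives this result: going from the gas phase to the SMD (solvation model based on density) continuum model of acetonitrile at B3LYP-D3(BJ)/def2-SVP, in electronic energy, raises the barrier, counted from the reactant at its lowest located minimum, by 2.1 kcal/mol. For the other solvent, going from the gas phase to a conductor-like polarizable continuum model of toluene at B3LYP-D3(BJ)/def2-SVP, in electronic energy, raises the barrier, counted from the reactant at its lowest located minimum, by 1.6 kcal/mol. Its second treatment completes the set: going from the gas phase to the SMD (solvation model based on density) continuum model of toluene at B3LYP-D3(BJ)/def2-SVP, in electronic energy, moves the barrier, counted from the reactant at its lowest located minimum, by 0.9 kcal/mol, which counts as about the same.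

Where does the step lead? The path has a reaction energy of 10.2 kcal/mol in electronic energy between the minima at the two ends of the path at ωB97M-V/def2-TZVP//B3LYP-D3(BJ)/def2-SVP in the gas phase. The geometry's own level gives a reaction energy of 0.6 kcal/mol in electronic energy between the minima at the two ends of the path at B3LYP-D3(BJ)/def2-SVP in the gas phase. The products give a reaction energy of 18.1 kcal/mol in electronic energy between the separate, relaxed molecules of the two sides at ωB97M-V/def2-TZVP//B3LYP-D3(BJ)/def2-SVP in the gas phase. The blind forecast of 9.0 kcal/mol for the reaction energy in electronic energy between the separate, relaxed molecules of the two sides at ωB97M-V/def2-TZVP//B3LYP-D3(BJ)/def2-SVP in the gas phase was 9.1 kcal/mol too low.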